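Take the bonds you have to make and break, and read their atom labels off the reaction: `C/[N+:1]([O-:7])=[CH:8]/C#N.C[CH:4]=[S:9]>>C[N:1]1[O:7][C@H:4](C)[S:9][C@H:8]1C#N`. The step drawn here, read from left to right, is a 1,3-dipolar cycloaddition of a nitrone to a thiocarbonyl group. What is new on the product side? C8-S9 forms, and O7-C4 forms. What is gone? The double bond C8-N1 drops to a single bond, and the double bond S9-C4 drops to a single bond as well. Now, what are the molecules? On the left you have the nitrone: N1 carries a methyl group and a formal positive charge, O7 carries a formal negative charge, and C8 bears one hydrogen and the cyano group. Its partner is a thiocarbonyl compound, in which C4 bears one hydrogen and a methyl group and is double-bonded to S9. On the right you have a single neutral molecule, a ring of five atoms running N1, O7, C4, S9, C8 and back to N1. Both C4 and C8 are stereocentres as drawn. The two levels differ in how the energy is computed, not in the structures: the geometries are those of B3LYP-D3(BJ)/def2-SVP; each reaction energy is taken between the separate, relaxed molecules of the two sides; the energies are electronic, in the gas phase. The reaction energy of this step is -23.8 kcal/mol at B3LYP-D3(BJ)/def2-SVP, -18.9 kcal/mol at B3LYP-D3(BJ)/def2-TZVP: a shift of +4.9 kcal/mol. In this class, with 40 steps counted, the same change of level shifts the reaction energy by +5.3 kcal/mol in the median, by +4.3 kcal/mol to +7.0 kcal/mol in eight of ten; this step, one of those counted, lies inside that span. For a further step in this class, the class's rule gives that step's reaction energy at B3LYP-D3(BJ)/def2-TZVP as the one at B3LYP-D3(BJ)/def2-SVP plus 5.3 kcal/mol, give or take 1.7 kcal/mol (how far that span reaches from its median); the margin is on the shift between the two levels alone, not on how accurate either level is. On this step: -23.8 kcal/mol plus 5.3 kcal/mol gives -18.5 kcal/mol, where B3LYP-D3(BJ)/def2-TZVP gives -18.9 kcal/mol, a gap of 0.4 kcal/mol, inside the margin.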